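The question: for the step below, how high is the barrier, and how far does that number differ from level to level on a single set of optimised structures?

Two bonds have to be made in `COC(=O)[CH:2]=[N+:3]=[N-:4].CCOC(=O)[C:7]#[CH:6]>>CCOC(=O)[C:7]1=[CH:6][N:4]=[N:3][C@@H:2]1C(=O)OC`: C2-C7 and N4-C6. Nothing in the drawing breaks outright. C2-N3 drops to a single bond, and C7-C6 drops to a double bond. C2 carries the methyl ester group and one hydrogen, C7 carries the ethyl ester group, and C6 carries one hydrogen. N3 and N4 stay joined, and in the product the chain from C2 through N3, N4 and C6 to C7 closes into a ring of five atoms. The step drawn here, read from left to right, is a 1,3-dipolar cycloaddition of a diazo compound to an alkyne.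

At the saddle point the reacting atoms form a ring of five atoms. This saddle point and the minima on both sides were optimised at B3LYP-D3(BJ)/def2-SVP, and every other level is a single point on those geometries. How high is the barrier at the geometry's own level, and what do the other levels give? How much energy does the reaction release at each?

The setting, unless another is named: electronic energy, B3LYP-D3(BJ)/def2-SVP, the gas phase, with a barrier measured from the separated molecules. The calculation arrives at a barrier of 9.8 kcal/mol at B3LYP-D3(BJ)/def2-SVP in the gas phase, in electronic energy, above the separated molecules. The single point with the other basis set yields a barrier of 14.3 kcal/mol at B3LYP-D3(BJ)/def2-TZVP//B3LYP-D3(BJ)/def2-SVP in the gas phase, in electronic energy, above the separated molecules. The single point with the other functional, on the basis set of the geometry, yields a barrier of 13.7 kcal/mol at ωB97X-D/def2-SVP//B3LYP-D3(BJ)/def2-SVP in the gas phase, in electronic energy, above the separated molecules.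

Now the product side of the step. The geometry's own level yields a -51.1 kcal/mol reaction energy at B3LYP-D3(BJ)/def2-SVP in the gas phase, in electronic energy, between the separate, relaxed molecules of the two sides. The single point with the other basis set comes to a -44.8 kcal/mol reaction energy at B3LYP-D3(BJ)/def2-TZVP//B3LYP-D3(BJ)/def2-SVP in the gas phase, in electronic energy, between the separate, relaxed molecules of the two sides. The single point with the other functional comes to a -57.0 kcal/mol reaction energy at ωB97X-D/def2-SVP//B3LYP-D3(BJ)/def2-SVP in the gas phase, in electronic energy, between the separate, relaxed molecules of the two sides.

How far, then, does each barrier stand from that of the geometry's own level? For the change of basis set, with B3LYP-D3(BJ)/def2-SVP as the reference, B3LYP-D3(BJ)/def2-TZVP//B3LYP-D3(BJ)/def2-SVP gives a barrier, counted from the separated molecules, that is 4.5 kcal/mol higher, in electronic energy in the gas phase. For the change of functional, with B3LYP-D3(BJ)/def2-SVP as the reference, ωB97X-D/def2-SVP//B3LYP-D3(BJ)/def2-SVP gives a barrier, counted from the separated molecules, that is 3.9 kcal/mol higher, in electronic energy in the gas phase. Outside that comparison, for steps of this kind the more reliable ωB97M-V/def2-TZVP puts the reaction energy about 8 kcal/mol lower than B3LYP-D3(BJ)/def2-TZVP does, which would make it about -53 kcal/mol for this step. ωB97M-V/def2-TZVP also gives this step a barrier of 15.1 kcal/mol.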